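Look at what sits on the reacting atoms in `CC(C)[C:8]#[N+:4][CH-:2][C:5](C#N)=[CH2:3]>>CC(C)[C:8]1=[N:4][CH:2]=[C:5](C#N)[CH2:3]1`: C8 carries an isopropyl group, and C5, next to the methylene carbon C3, carries a cyano group. The step drawn here, read from left to right, is a 1,5-electrocyclisation of a C-vinyl nitrile ylide. What is the reactant, then? It is an open chain with formal charges on two neighbouring atoms: N4 is positive and is joined to C8 by a triple bond, and C2, with its single hydrogen, is negative. Beyond C2 you reach C5, joined to C3 by a double bond. Which bonds change? C8-C3 forms, a new bond between the isopropyl-bearing carbon and the methylene carbon. C8-N4, a triple bond in the reactant, is a double bond in the product. C2-C5 rises to a double bond, and C5-C3 drops to a single bond. What is new in the product? You have a neutral five-membered ring, in which C3 is a methylene carbon between C5 and C8. Measured from the reactant at its lowest located minimum, the two barriers share one level, B3LYP-D3(BJ)/def2-SVP in the gas phase, which also gave geometries and harmonic frequencies; in this class one molecule passes through the saddle point. To the electronic barrier is added the change in zero-point energy, the energy that a molecule's vibrations keep even at absolute zero. -0.5 kcal/mol: that is the correction of this step, whose barrier is 12.8 kcal/mol in electronic energy and 12.3 kcal/mol with zero-point energy. Among 145 steps of this class the correction runs from -0.6 kcal/mol to -0.2 kcal/mol in four cases of five, with -0.4 kcal/mol as its median; the step told here lies inside that range. To estimate a further step of this class, take 0.4 kcal/mol off its electronic barrier and expect to be within 0.2 kcal/mol, as for at least four in five counted steps. What the median correction gives here, 12.4 kcal/mol, misses the computed 12.3 kcal/mol by 0.1 kcal/mol: inside the margin.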